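We put the step on the board, with its labels, and look for what has to be made and broken: `C[Si](C)(C)C[C:8]#[N+:9][N-:1][C:3](C)=[CH2:7]>>C[Si](C)(C)C[C:8]1=[N:9][N:1]=[C:3](C)[CH2:7]1`. One bond is drawn as new: C8-C7 forms, and it joins the carbon bearing the trimethylsilylmethyl group to the methylene end of the vinyl unit. No bond is drawn as broken outright. C3-C7 drops to a single bond, and N1-C3 rises to a double bond. C8-N9 is drawn triple on the left and double on the right. The formal plus on N9 and the formal minus on N1 are gone in the product. The product is a five-membered ring.

The step drawn here, read from left to right, is a 1,5-electrocyclisation of an N-vinyl nitrile imine.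

Now our questions. How high is the climb to the saddle point? What happens to that figure when we change the kind of energy we quote? And from which point on the path do we start counting?

Energies are given in electronic energy at ωB97M-V/def2-TZVP//B3LYP-D3(BJ)/def2-SVP in the gas phase, unless something else is named, and a barrier is counted from the reactant at its lowest located minimum.

For the bare electronic energy, the calculation gives a barrier of 13.9 kcal/mol in electronic energy above the reactant at its lowest located minimum at ωB97M-V/def2-TZVP//B3LYP-D3(BJ)/def2-SVP in the gas phase. Next we take in the zero-point energy, and the climb comes out as a barrier of 13.1 kcal/mol in electronic energy with zero-point energy above the reactant at its lowest located minimum at ωB97M-V/def2-TZVP//B3LYP-D3(BJ)/def2-SVP in the gas phase. Enthalpy is the next entry on the board, with a barrier of 12.6 kcal/mol in enthalpy above the reactant at its lowest located minimum at ωB97M-V/def2-TZVP//B3LYP-D3(BJ)/def2-SVP in the gas phase.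

The free energy of activation is the difference in free energy between the saddle point and the starting point of the count, the quantity that enters the rate of a step. Our entry here is a barrier of 13.8 kcal/mol in free energy (harmonic, 1 atm) above the reactant at its lowest located minimum at ωB97M-V/def2-TZVP//B3LYP-D3(BJ)/def2-SVP in the gas phase. Changing the standard state, we write a barrier of 13.8 kcal/mol in free energy (harmonic, 1 M) above the reactant at its lowest located minimum at ωB97M-V/def2-TZVP//B3LYP-D3(BJ)/def2-SVP in the gas phase. Then we turn to the treatment of the low modes and find a barrier of 13.6 kcal/mol in free energy (low modes after Grimme, 1 atm) above the reactant at its lowest located minimum at ωB97M-V/def2-TZVP//B3LYP-D3(BJ)/def2-SVP in the gas phase. We change the standard state once more and have a barrier of 13.6 kcal/mol in free energy (low modes after Grimme, 1 M) above the reactant at its lowest located minimum at ωB97M-V/def2-TZVP//B3LYP-D3(BJ)/def2-SVP in the gas phase.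

All of these count from the reactant at its lowest located minimum. The minimum at the reactant end of the path is a starting point of its own. From there the computed climb is a barrier of 13.3 kcal/mol in electronic energy above the minimum at the reactant end of the path at ωB97M-V/def2-TZVP//B3LYP-D3(BJ)/def2-SVP in the gas phase.

Where does the step lead? The ring closure has a reaction energy of -38.5 kcal/mol in electronic energy between the minima at the two ends of the path at B3LYP-D3(BJ)/def2-SVP in the gas phase. It also has a reaction energy of -48.7 kcal/mol in electronic energy between the minima at the two ends of the path at ωB97M-V/def2-TZVP//B3LYP-D3(BJ)/def2-SVP in the gas phase.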